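The question is how high the barrier of the step `C[C:9]1=[CH:2]C[CH:7]=[CH:3]1.FC[CH:8]=[O:5]>>C[C:9]1=[CH:3][C@H:7]2C[C@@H:2]1[O:5][C@H:8]2CF` stands, and how that number changes with the level of theory. A methyl group sits on C9, next to C2, and a ring methylene links C2 to C7. In the partner, a fluoromethyl group sits on C8, which carries the doubly bonded O5. C7-C8 and C2-O5 are the two new bonds. C8-O5, C7-C3 and C9-C2 each drop to a single bond, and C3-C9 rises to a double bond.

As drawn, from left to right, this step is a hetero-Diels-Alder reaction of a diene with a heterodienophile.

The forecaster reasoned that the strong, polarised carbonyl pi bond would make the addition slow. It thought that the fluoromethyl group would lower the accepting orbital somewhat and help the forming C7-C8 bond. The methyl group on C9 was thought to raise the diene slightly in energy and mildly speed the reaction. The forecaster assumed that the locked cyclic diene would pay no conformational penalty. It expected a barrier above those of ordinary carbon-only cycloadditions. For the energy of reaction, the forecaster reasoned that two new sigma bonds should normally be strongly favourable. It expected the lost carbonyl pi bond and the bridged bicyclic ether to erode that gain, and it concluded that the step would be moderately exothermic.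

Throughout, energies are given in electronic energy at ωB97M-V/def2-TZVP//B3LYP-D3(BJ)/def2-SVP in the gas phase and a barrier is counted from the separated molecules, unless something else is named. The calculation finds an endo transition state, in which the reacting atoms form a ring of six atoms. This saddle point stands at a 16.8 kcal/mol barrier above the separated molecules, in electronic energy at ωB97M-V/def2-TZVP//B3LYP-D3(BJ)/def2-SVP in the gas phase. The blind forecast of 24.0 kcal/mol for the barrier in electronic energy above the separated molecules at ωB97M-V/def2-TZVP//B3LYP-D3(BJ)/def2-SVP in the gas phase was 7.2 kcal/mol too high.

Turning to the level of theory, one set of structures, the saddle point and the minima on both sides as optimised at B3LYP-D3(BJ)/def2-SVP, gives a barrier in electronic energy above the separated molecules in the gas phase of 12.4 kcal/mol at B3LYP-D3(BJ)/def2-SVP, 16.8 kcal/mol at B3LYP-D3(BJ)/def2-TZVP, 17.4 kcal/mol at ωB97X-D/6-311+G(d,p), 19.1 kcal/mol at ωB97X-D/def2-TZVP and 16.8 kcal/mol at ωB97M-V/def2-TZVP. Each of the other levels can be set beside the level of the geometries. For the first of them, set against B3LYP-D3(BJ)/def2-SVP, B3LYP-D3(BJ)/def2-TZVP//B3LYP-D3(BJ)/def2-SVP raises the barrier, counted from the separated molecules, by 4.4 kcal/mol; both barriers are in electronic energy in the gas phase. In the same comparison, set against B3LYP-D3(BJ)/def2-SVP, ωB97X-D/6-311+G(d,p)//B3LYP-D3(BJ)/def2-SVP raises the barrier, counted from the separated molecules, by 5.0 kcal/mol; both barriers are in electronic energy in the gas phase. Finally, set against B3LYP-D3(BJ)/def2-SVP, ωB97X-D/def2-TZVP//B3LYP-D3(BJ)/def2-SVP raises the barrier, counted from the separated molecules, by 6.7 kcal/mol; both barriers are in electronic energy in the gas phase.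

The step leads to a reaction energy that comes to -9.8 kcal/mol between the minima at the two ends of the path, in electronic energy at ωB97M-V/def2-TZVP//B3LYP-D3(BJ)/def2-SVP in the gas phase. The same path has a reaction energy that comes to -5.6 kcal/mol between the minima at the two ends of the path, in electronic energy at B3LYP-D3(BJ)/def2-SVP in the gas phase. The two sides also show a reaction energy that comes to -15.6 kcal/mol between the separate, relaxed molecules of the two sides, in electronic energy at ωB97M-V/def2-TZVP//B3LYP-D3(BJ)/def2-SVP in the gas phase. The blind forecast of -14.0 kcal/mol for the reaction energy in electronic energy between the separate, relaxed molecules of the two sides at ωB97M-V/def2-TZVP//B3LYP-D3(BJ)/def2-SVP in the gas phase was 1.6 kcal/mol too high, which counts as a hit.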